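In `COc1cccc[n:4]1`, a methoxy group sits on the ring carbon next to the ring nitrogen N4, and the other ring neighbour of N4 carries hydrogen. In the peracid `C[C:9](=[O:6])[O:8][OH:5]`, the carbonyl carbon C9 bears a methyl group, the double-bonded O6 and the single-bonded O8; O8 is joined to O5, and O5 carries H5. The step as drawn is `COc1cccc[n:4]1.C[C:9](=[O:6])[O:8][OH:5]>>COc1cccc[n+:4]1[O-:5].C[C:9]([OH:6])=[O:8]`. The step drawn here, read from left to right, is an oxidation of a pyridine at nitrogen to its N-oxide by a peracid. O5 passes from O8 to N4: the N4-O5 bond forms and the O5-O8 bond breaks. H5 passes from O5 to O6: the O5-H5 bond breaks and the H5-O6 bond forms. Between C9 and its two oxygens, O8-C9 rises to a double bond and C9-O6 drops to a single bond. The product `COc1cccc[n+:4]1[O-:5]` has O5 as a new terminal oxygen on N4, with a formal positive charge on N4 and a formal negative charge on O5. The second product, `C[C:9](=[O:8])[OH:6]`, has the former H5 on O6 and O8 as its carbonyl oxygen. Electronic energies in the gas phase, barriers from the separated molecules; both levels on geometries from B3LYP-D3(BJ)/def2-SVP. At B3LYP/def2-SVP this step's barrier is 17.7 kcal/mol, at B3LYP-D3(BJ)/def2-SVP 13.5 kcal/mol: a move by -4.2 kcal/mol. The median move among 58 steps of its class computed alike is -2.9 kcal/mol; between -5.2 kcal/mol and -2.7 kcal/mol fall eight of ten moves: this step lies inside that span. On a next step computed alike the B3LYP/def2-SVP barrier and the class's median together estimate the barrier that B3LYP-D3(BJ)/def2-SVP would give, allowance 2.3 kcal/mol: the sum lay that near in eight of ten or more of the steps counted. Left as they are, this step's two barriers are 4.2 kcal/mol apart; the class's median added gives a sum of 14.8 kcal/mol, 1.3 kcal/mol away: within the allowance. This step is itself among the 58 steps counted. This step's barrier is better taken from ωB97M-V/def2-TZVP, which on the same geometries gives 25.8 kcal/mol.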